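Which bonds change in this step, and what should I allow for on the barrier of a next step of its kind?

Start with what the drawing shows around the reacting atoms: `N#Cc1cccc([CH2:9][CH2:6][O:2][CH:8]=[O:1])c1>>N#Cc1cccc([CH:9]=[CH2:6])c1.[O:2]=[CH:8][OH:1]`. The step drawn here, read from left to right, is an ester pyrolysis (syn elimination of an acid from a carboxylic or carbonic ester). The reactant is a formate ester. Its benzene ring carries a cyano group, and meta to that group hangs a chain of two carbons. C9, the chain carbon attached to the ring, bears two hydrogens, and one of them is H9, the hydrogen that changes partners. C6, the next carbon, also bears two hydrogens and holds the ester oxygen O2. O2 is joined to C8, the formyl carbon, which bears one hydrogen of its own and the carbonyl oxygen O1. The cyano group stands on the ring, outside the set of reacting atoms.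

Now the changes, bond by bond. The H9-C9 bond breaks, and a new H9-O1 bond forms at the carbonyl oxygen. The C6-O2 bond breaks as well, which frees the ester oxygen from the chain. At the saddle point the reacting atoms C9, H9, O1, C8, O2 and C6 form a ring of six atoms. C9-C6 rises to a double bond, which leaves a vinyl group on the ring, with the cyano group untouched. In the formyl unit, O2-C8 rises to a double bond and C8-O1 drops to a single bond, so O1 now bears the former H9 and the second product is formic acid.

On geometries from B3LYP-D3(BJ)/def2-SVP throughout: electronic energies in the gas phase, with barriers from the reactant at its lowest located minimum. At B3LYP-D3(BJ)/def2-SVP this step's barrier is 45.5 kcal/mol, at B3LYP-D3(BJ)/def2-TZVP 45.5 kcal/mol: a move by 0.0 kcal/mol. Of its class 95 steps are computed alike: for them that move has a median of -1.0 kcal/mol, and eight of ten lie between -1.9 kcal/mol and 0.0 kcal/mol: this step lies at the upper edge of that span. The barrier at B3LYP-D3(BJ)/def2-SVP with the class's median added came within 1.0 kcal/mol of the barrier at B3LYP-D3(BJ)/def2-TZVP in eight of ten or more of these steps: allow for as much on a next step of the class. This step's own sum, 44.5 kcal/mol, misses its barrier at B3LYP-D3(BJ)/def2-TZVP by 1.0 kcal/mol: within the allowance; with nothing added the two barriers lie 0.0 kcal/mol apart; this step is itself among the 95 steps counted.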